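For the step `O=[C:9]=[C:3](C1CCCC1)/[CH:2]=[CH:6]\[CH:5]=[CH2:4]>>O=[C:9]1[CH2:4][CH:5]=[CH:6][CH:2]=[C:3]1C1CCCC1`, how far along its path does the saddle point lie, and where does that place this step among the others of its class?

C9 is the central carbon of a ketene: it carries the oxygen atom by a double bond, carries C3 by a second double bond, and bears no hydrogen. C3, the other ketene carbon, bears a cyclopentyl group and the chain carbon C2, and it has no hydrogen either. C2 and C6 each bear one hydrogen and are joined by a double bond. C5 also bears one hydrogen and is joined to C6 by a single bond as drawn. C4 is the methylene end of the chain, with two hydrogens, and it is double-bonded to C5. The carbon chain thus runs from C9 through C3, C2, C6 and C5 to C4. Apart from the oxygen on C9, the one substituent on this chain is the cyclopentyl group on C3, and C3 stands right next to C9, one of the two atoms to be joined. C4, the other one, carries hydrogens alone.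

The step drawn here, read from left to right, is a six-electron ring closure of a dienylketene to a cyclohexa-2,4-dienone.

Across the arrow, one new bond appears: C9-C4 forms and joins the ketene carbon to the methylene end of the chain. No bond breaks in this step, and the other five changes are changes of bond order along the chain. C9-C3 drops to a single bond, and the carbon-oxygen double bond on C9 stays, so C9 ends as a ketone carbon. C3-C2 rises to a double bond. C2-C6 drops to a single bond. C6-C5 rises to a double bond. C5-C4 drops to a single bond.

The product holds a six-membered carbocycle with a ketone group in it. Going round from C9, this ring runs through C4, C5, C6, C2 and C3 and back to C9. Its two double bonds are C6-C5 and C3-C2, with C2-C6 as the single bond between them. Each carbon keeps the hydrogens it had, so C4 is now a ring methylene group bonded to C9 and C5. The cyclopentyl group stays on C3, which is bonded directly to the ketone carbon C9 in the product.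

How far a bond has come means the share that it has made of its change in Wiberg bond order between the path's two ends; energies are electronic, at B3LYP-D3(BJ)/def2-SVP, in the gas phase, counted from the minimum at the reactant end of the path. 6.6 kcal/mol up to the saddle point, -33.6 kcal/mol from end to end of the path. At the saddle point C9-C4 measures 2.25 Å (bond order 0.27). At the saddle point the forming bond has come 26% of its way; its class, 94 steps computed alike, has a median of 28%, with eight of ten from 25% to 29%: this step lies at the lower edge of that span, within a point of its end. Up to a reaction energy of -28.2 kcal/mol, their median, these steps make up the more downhill half, with saddle points at a median of 27%; the other half at 28%: within a point of each other: in this class the two halves do not part; this step is of the more downhill half. Its class beside two others computed alike, in the order of their median reaction energies; each gives that median and the median of how far the bonds have come at the saddle points: a 1,3-dipolar cycloaddition of an azomethine imine to an alkyne, 57 steps: -58.7 kcal/mol, 24%; this step's class, 94 steps: -28.2 kcal/mol, 28%; an electrocyclic ring opening of a cyclobutene, 210 steps: -9.5 kcal/mol, 45%. Eight of ten or more of the steps of this step's class keep within 3 points of its median; allow for as much on a next step of the class.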